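Bonds to track in `CC(=O)OC[N+:7]([BH3-:4])=[CH2:1]>>CC(=O)OC[N:7]([BH2:4])[CH3:1]`: H4-C1 has to be made and B4-H4 has to be broken.

The step drawn here, read from left to right, is a hydride shift from boron to carbon in the Lewis adduct of a borane and an imine. The step starts from the Lewis adduct of the borane and the imine, and the B-N bond stays; the saddle point and the path are computed here for that adduct alone, in the gas phase.

Both molecules are overall neutral, each a single species built from the same atoms. The left one is the adduct, with a formal plus on N7 and a formal minus on B4. There B4 carries three hydrogens, H4 among them, and C1 is a methylene end tied to N7 by a double bond. The right one is the product, and it carries no formal charges. Here B4 carries two hydrogens, and the former H4 is on C1 as the third hydrogen of a methyl group. C1-N7 drops to a single bond. Counting drawn bonds, B4 has four on the left and three on the right, N7 has four on the left and three on the right, and C1 has four on each side.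

The class is one in which one molecule becomes another; geometries, harmonic frequencies and energies are all computed at B3LYP-D3(BJ)/def2-SVP in the gas phase; the two reaction energies told here are taken between the reactant and the product, each at its lowest located minimum, as the product side's energy less the reactant side's. This step's reaction energy: -32.9 kcal/mol in electronic energy, -30.7 kcal/mol with zero-point energy; the correction is +2.2 kcal/mol. Zero-point energy is what vibrations hold even at absolute zero; no molecule is gained or lost here, so the correction reflects stiffer or softer vibrations, not more or fewer of them. Over 14,077 computed steps of every class in which one molecule becomes another (up to 26 non-hydrogen atoms), the corrections have their median at 0.0 kcal/mol; -0.9 kcal/mol to +1.8 kcal/mol holds four in five; where no class is known, nothing is added to the electronic reaction energy; keep a margin of 1.8 kcal/mol. Narrowed to this class (90 counted steps) the median correction is +1.8 kcal/mol and four in five fall between +1.1 kcal/mol and +2.8 kcal/mol; this step's own correction lies inside that range. On a further step of the class the estimate of the reaction energy with zero-point energy is its electronic reaction energy plus 1.8 kcal/mol, give or take 1.0 kcal/mol, as far as that range reaches from the median; the two margins come from how far the corrections scatter; the error of the level itself is in neither. Here the rule by the count of molecules leaves -32.9 kcal/mol as it stands, and the calculation gives -30.7 kcal/mol: a gap of 2.2 kcal/mol, outside that rule's margin of 1.8 kcal/mol. The class's rule yields -32.9 kcal/mol plus 1.8 kcal/mol, that is -31.1 kcal/mol, and leaves 0.4 kcal/mol to the computed -30.7 kcal/mol: inside the class's margin of 1.0 kcal/mol; here the class's rule comes nearer.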